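Bonds to make and break, read off `[CH:5]#[N+:6][CH2-:7].COC(=O)[C:8]1=[CH:3]C(=O)C=CC1=O>>COC(=O)[C@@:8]12C(=O)C=CC(=O)[C@@H:3]1[CH2:7][N:6]=[CH:5]2`: C5-C8 forms, C7-C3 forms, and nothing is drawn as breaking outright.

The step drawn here, read from left to right, is a 1,3-dipolar cycloaddition of a nitrile ylide to an alkene.

The first molecule, `[CH:5]#[N+:6][CH2-:7]`, is a chain of three heavy atoms. C5 carries one hydrogen and a triple bond to N6, N6 carries the formal plus charge, and C7 is a methylene end with the formal minus charge, singly bonded to N6. The other molecule, `COC(=O)[C:8]1=[CH:3]C(=O)C=CC1=O`, is a six-membered ring with two ring carbonyl carbons, two ring atoms lying between them on each side. Each of those pairs is joined by a carbon-carbon double bond, and one of the two double bonds is C8-C3. C8 carries a methyl ester group and is bonded to one ring carbonyl carbon; C3 carries one hydrogen and is bonded to the other.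

In the product, `COC(=O)[C@:8]12[CH:5]=[N:6][CH2:7][C@H:3]1C(=O)C=CC2=O`, C8-C3 drops to a single bond. C8 has four carbon neighbours: C3, C5, the ester carbon and a ring carbonyl carbon. C3 has C8, C7, a ring carbonyl carbon and its hydrogen. C7 is a methylene group between N6 and C3. The link between C5 and N6 is drawn as a double bond, and both formal charges are gone. The atoms C8, C3, C7, N6 and C5 make up a five-membered ring, fused to the six-membered ring through C8-C3. C8 and C3 are drawn as stereocentres.

Reaction energies are differences between the separate, relaxed molecules of the two sides; one set of geometries, optimised at B3LYP-D3(BJ)/def2-SVP, serves both levels; the energies are electronic, in the gas phase.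

For this step the calculation gives a reaction energy of -70.2 kcal/mol at M06-2X/def2-TZVP and of -74.5 kcal/mol at ωB97M-V/def2-TZVP: the reaction energy shifts by -4.3 kcal/mol.

Over 262 counted steps of this class, shifts run from -4.3 kcal/mol to -3.4 kcal/mol in eight cases of ten, with a median of -3.8 kcal/mol; this step is among those counted and lies at the lower end of that span.

As to a further step of the class, the estimate of the reaction energy at ωB97M-V/def2-TZVP is the value at M06-2X/def2-TZVP less 3.8 kcal/mol, usually to within 0.5 kcal/mol, that span's farthest reach from its median; that margin is on the change of level alone.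

On this step: -70.2 kcal/mol less 3.8 kcal/mol gives -74.0 kcal/mol, where ωB97M-V/def2-TZVP gives -74.5 kcal/mol; the difference, 0.5 kcal/mol, is inside the margin.

How often such an estimate holds was counted on some computed cases of the class; for further cases it may hold less often.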